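`C1O[C-:1]1[NH+:9]=[CH2:4].C[CH3:2]`

The drawing shows a three-membered ring of two carbons and one oxygen. One ring carbon, C1, carries the formal negative charge and is bonded to N9, which carries the formal positive charge. N9 in turn has a double bond to C4, a methylene end. Partner A is `[CH2:4]=[NH+:9][C-:1]1CO1`, which bears C1, C4 and N9, and partner B is `C[CH3:2]`, which bears C2 and H2. In partner B the only group next to C2 is a methyl group, and C2 holds the hydrogen H2 that has to move. Two bonds form, C1-H2 and C4-C2, and one breaks, C2-H2, while C4-N9 drops to a single bond. The result is a neutral amine with the ring still in place and a chain of three carbons on N9.

The forecaster reasoned that C1 would stay a strong base. It expected the pull of C1 on H2 to be the driving part of the step. The forecaster argued that C4-C2 should need a closer approach. It thought negative charge on C2 would develop only as H2 departs. The forecaster concluded that C1-H2 should be further along than C4-C2 at the transition state. It judged that the barrier would be set by an unactivated partner B and by a carbon-carbon bond forming at a nonpolar carbon. The forecaster guessed a figure for each of those two distances and for the barrier.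

The optimised transition state has 1.36 Å for C1-H2 and 2.63 Å for C4-C2 and 1.44 Å for C2-H2 at the transition state. For scale, the path starts with C2-H2 measuring 1.10 Å at the reactant end of the path and finishes with C1-H2 measuring 1.10 Å at the product end of the path and C4-C2 measuring 1.54 Å. The blind forecast of 1.45 Å for C1-H2 at the transition state is 0.09 Å longer than the calculated value and counts as a hit. As for the carbon-carbon distance, the forecast of 2.35 Å for C4-C2 is 0.28 Å shorter than the calculated value.

How far has each bond come? The bond orders are of Wiberg's kind, in the IAO basis and the charges are IAO charges, at B3LYP-D3(BJ)/def2-SVP. At the saddle point the calculation has a bond order of 0.49 for C1-H2 at the transition state, a bond order of 0.44 for C2-H2 and a bond order of 0.34 for C4-C2. C1-H2 has made 53% of its change in bond order, and C2-H2 has made 53% of its change in bond order. At the transition state, C2-H2 and C1-H2 are about equally far along. For the carbon-carbon bond, C4-C2 has made 33% of its change in bond order at the transition state. On the sequence of the two new bonds, the blind forecast that C1-H2 would be further along than C4-C2 at the transition state has the numbers leaning in its favour: they put C1-H2 ahead, though not by enough on every measure for a firm call. The three forming and breaking bonds have made 46% of their change in bond order on average at the transition state, and the transition state is central. The path has a single stage.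

What moves at the top of the path? The structure has a single imaginary frequency of 1378i cm-1. In that motion, C2-H2 makes up 55% of the stretching of the three forming and breaking bonds in the imaginary mode, and C1-H2 makes up 44% of the stretching of the three forming and breaking bonds in the imaginary mode.

Now the cost. The level is M06-2X/def2-TZVP//B3LYP-D3(BJ)/def2-SVP in the gas phase and the energies are given in electronic energy, unless something else is named; a barrier is counted from the complex of the two partners. The calculation gives a barrier of 25.8 kcal/mol in electronic energy above the complex of the two partners at M06-2X/def2-TZVP//B3LYP-D3(BJ)/def2-SVP in the gas phase. The blind forecast of 32.0 kcal/mol for the barrier in electronic energy above the complex of the two partners at M06-2X/def2-TZVP//B3LYP-D3(BJ)/def2-SVP in the gas phase lies 6.2 kcal/mol over the calculated value.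

What does it take to bend each partner into shape? The electronic distortion energy of partner A at B3LYP-D3(BJ)/def2-SVP in the gas phase, 17.5 kcal/mol, is smaller than that of partner B, 31.5 kcal/mol. The 17.5 kcal/mol of electronic energy to distort partner A, the 31.5 kcal/mol of electronic energy to distort partner B and the electronic interaction energy of -25.6 kcal/mol between them add up to the barrier of 23.4 kcal/mol in electronic energy above the separated molecules at B3LYP-D3(BJ)/def2-SVP in the gas phase.

Where does the step end? The step ends with a -66.5 kcal/mol reaction energy in electronic energy between the minima at the two ends of the path at M06-2X/def2-TZVP//B3LYP-D3(BJ)/def2-SVP in the gas phase.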